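In `CC(C)=[C:4]([C-:2]=[NH2+:8])[CH3:6]>>CC(C)=[C:4]=[C:2]([NH2:8])[CH3:6]`, C6-C2 forms and C6-C4 breaks. A class here gathers steps in which the same bonds change; in this step a carbon-carbon bond forms, a carbon-carbon bond breaks, a carbon-carbon single bond becomes a double bond and a carbon-nitrogen double bond becomes a single bond; its fellow members are steps that start from one molecule, from a public data set, recomputed here. For the class it counts which bonds change and which of them share an atom, nothing else in the molecule; no member has more than 9 non-hydrogen atoms.

In the reactant, C2 and N8 are joined by a double bond, with a formal negative charge on C2 and a formal positive charge on N8, which also bears two hydrogens. C2 carries no hydrogen, and its only other neighbour is C4. C4 bears the methyl carbon C6 and stands in a double bond to an unlabelled carbon that carries two methyl groups. C6 is the group that changes its point of attachment. C2-N8 drops to a single bond, and C2-C4 rises to a double bond. At the saddle point, three of the four labelled atoms form a ring and the other labelled atom lies outside it. The product is an allene: C4, with no methyl group left, stands between two double bonds, and C2 bears C6 and the amino nitrogen N8, with both formal charges gone.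

In this class one molecule passes through the saddle point; level, geometries and harmonic frequencies: B3LYP-D3(BJ)/def2-SVP, gas phase; both barriers count from the minimum at the reactant end of the path. To the electronic barrier is added the change in zero-point energy, the energy that a molecule's vibrations keep even at absolute zero. A correction of -2.3 kcal/mol leads from this step's barrier of 48.2 kcal/mol in electronic energy to 45.9 kcal/mol with zero-point energy. Among 114 steps of this class the correction runs from -2.2 kcal/mol to -1.3 kcal/mol in four cases of five, with -1.7 kcal/mol as its median; the step told here lies under that range. The rule to carry over: electronic barrier less 1.7 kcal/mol gives the barrier with zero-point energy, within 0.5 kcal/mol for at least four in five counted steps. Here: 48.2 kcal/mol less 1.7 kcal/mol leaves 46.5 kcal/mol, against 45.9 kcal/mol computed: 0.6 kcal/mol apart, outside the margin.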